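Which bonds have to be made and broken in `O=[c:2]1[o:9][n:4][c:6]([CH:1]2CC2)[o:5]1>>O=[C:2]=[O:9].C1C[CH:1]1[N:4]=[C:6]=[O:5]`?

As drawn, from left to right, this step is a loss of carbon dioxide from a dioxazolone to an isocyanate (the Lossen type). One bond is new on the product side, C1-N4, and three are gone: C1-C6, N4-O9 and C2-O5. The reactant is a five-membered ring of C2, O9, N4, C6 and O5, with a carbonyl oxygen on C2 and a cyclopropyl group on C6. C1 is the carbon of that group that carries the link to the ring, and it bears one hydrogen. C1 passes from C6 to N4. Two molecules stand on the right. One is carbon dioxide, built from C2, O9 and the carbonyl oxygen, and there O9-C2 rises to a double bond. The other is cyclopropyl isocyanate, in which N4 is bonded to C1 and C6, and C6-O5 rises to a double bond.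

By reaction energy is meant the difference between the separate, relaxed molecules of the two sides; the geometries come from B3LYP-D3(BJ)/def2-SVP and stay the same at both levels; the comparison is of electronic energies in the gas phase. This step's reaction energy reads -40.8 kcal/mol at B3LYP/def2-SVP and -37.2 kcal/mol at B3LYP-D3(BJ)/def2-SVP: the reaction energy shifts by +3.6 kcal/mol. Over 256 counted steps of this class, shifts run from +3.2 kcal/mol to +4.2 kcal/mol in eight cases of ten, with a median of +3.5 kcal/mol; among those counted, this step lies inside that span. As to a further step of the class, its reaction energy at B3LYP/def2-SVP plus 3.5 kcal/mol stands for the one at B3LYP-D3(BJ)/def2-SVP, allowing 0.7 kcal/mol (how far the span above reaches from its median); the margin tells how well the one level can stand in for the other in this class, not how accurate either is. On this step: -40.8 kcal/mol plus 3.5 kcal/mol gives -37.3 kcal/mol; the value computed at B3LYP-D3(BJ)/def2-SVP is -37.2 kcal/mol; 0.1 kcal/mol apart, inside the margin.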